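`C1CCC(/[CH:6]=[CH:7]\[CH2:1][O:8][C:2]#[N:9])C1>>C1CCC([C@@H:6]([N:9]=[C:2]=[O:8])[CH:7]=[CH2:1])C1`

`CCC/[CH:6]=[CH:7]\[CH2:1][O:8][C:2]#[N:9]>>CCC[C@H:6]([CH:7]=[CH2:1])[N:9]=[C:2]=[O:8]`

Taken from left to right as drawn, the one reaction is a [3,3]-sigmatropic rearrangement of an allylic cyanate or thiocyanate to an isocyanate or isothiocyanate and so is the other.

The single change between the two structures is the group on C6: the cyclopentyl member carries a saturated ring of five carbons there, the propyl member an open chain of three carbons. On the left-hand side of both reactions stands an allylic cyanate, in which C2 is triple-bonded to N9 and singly bonded to O8, O8 is bonded to the methylene carbon C1, C1 to C7, and C7 is double-bonded to C6. On the right-hand side stands an allylic isocyanate, in which N9 is bonded to C6 and double-bonded to C2, C2 is double-bonded to O8, and C6 is bonded to C7 of a terminal vinyl group ending in C1. The right-hand side has the new bond N9-C6, and O8-C1 is gone. C2-O8 rises to a double bond, N9-C2 drops to a double bond, C1-C7 rises to a double bond, and C7-C6 drops to a single bond. On each side the varied group stands directly on C6, an atom whose bonds change: on the left-hand side C6 is an alkene carbon, and on the right-hand side it is the carbon that bears N9.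

Either member's reaction energy is a difference between the reactant and the product, each at its lowest located minimum: right-hand side less left-hand side; what is compared throughout is the electronic reaction energy in the gas phase; lower means further towards the negative; at 1.0 kcal/mol or less apart, two reaction energies are too close to call; the structures of reactants and products were optimised once, at B3LYP-D3(BJ)/def2-SVP, and both levels use them. The cyclopentyl member's reaction energy at B3LYP/def2-SVP amounts to -28.3 kcal/mol, the propyl member's to -29.5 kcal/mol; the difference comes to 1.2 kcal/mol, and the lower value belongs to the propyl member. At B3LYP-D3(BJ)/def2-SVP, -30.2 kcal/mol is computed as the reaction energy of the cyclopentyl member, -29.9 kcal/mol as that of the propyl member; neither is named as the lower, since 0.3 kcal/mol is too close to call. Subtracting the cyclopentyl member's reaction energy from the propyl member's gives the energy of a formal exchange: the propyl member's reaction forwards, the cyclopentyl member's backwards. The shifts from B3LYP/def2-SVP to B3LYP-D3(BJ)/def2-SVP are -1.9 kcal/mol (the cyclopentyl member) and -0.4 kcal/mol (the propyl member); that takes the difference from -1.2 kcal/mol to +0.3 kcal/mol: a change of 1.5 kcal/mol. For this class the count runs over 206 pairs, which draw on 148 reactions: the median sizes are 1.0 kcal/mol for the shift of a reaction energy and 0.7 kcal/mol for the change of a difference; in eight pairs out of ten the change stays at 1.4 kcal/mol or less; a lower member is named at B3LYP/def2-SVP in 144 pairs; at B3LYP-D3(BJ)/def2-SVP that member stays lower in 125, gives way in none, and the call is too close in 19; this pair is part of that count. In the case of one more pair from this class, the difference at B3LYP/def2-SVP is kept as the estimate at B3LYP-D3(BJ)/def2-SVP, with 1.4 kcal/mol either way covering eight cases out of ten; in 125 of the 144 ranked pairs the lower member stays the same; one reaction energy alone shifts by 1.0 kcal/mol in the median, more than the 0.7 kcal/mol of a difference but short of double; whether either level is right in itself, these counts do not say. In this pair the difference changes by 1.5 kcal/mol, outside the rule's 1.4 kcal/mol; the ranking that can be given at B3LYP/def2-SVP, with the propyl member lower, is too close to call at B3LYP-D3(BJ)/def2-SVP.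

How often such an estimate holds was counted on some computed cases of the class; for further cases it may hold less often.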